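`CC[N+:8]1([CH3:1])C[CH-:5]1`

A: The bonds change in a ring of three atoms: N8, C1 and C5. In the reactant `CC[N+:8]1([CH3:1])C[CH-:5]1` the nitrogen N8 is a ring member of a three-membered ring, bears a formal positive charge, and holds four carbon substituents: an ethyl group, the methyl carbon C1, a ring methylene and the ring carbon C5. C5 is drawn with a formal negative charge, directly next to N8.

B: And the product?

A: The product is `CC[N:8]1C[C@H:5]1[CH3:1]`. The ring of the reactant is kept, both formal charges are gone, and the methyl group sits on C5. So N8-C1 breaks and C5-C1 forms. The bond between N8 and C5 is drawn single on both sides.

B: A methyl group handed from one atom to its bonded neighbour, then. How long are the two bonds to C1 at the saddle point?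

A: The calculation gives 1.81 Å for N8-C1 and 2.04 Å for C5-C1 at the transition state. For scale, it gives an N8-C1 distance of 1.47 Å in the reactant as the data set optimised it, and the new bond has a C5-C1 distance of 1.51 Å in the product as the data set optimised it.

B: Lengths of two different kinds of bond are awkward to set side by side. Is there a measure that puts both on one scale?

A: Bond orders do that, and by bond order is meant the Wiberg bond order in the IAO basis, by charge the IAO charge, at B3LYP-D3(BJ)/def2-SVP on the data set's geometries. The calculation finds an N8-C1 bond order of 0.56 at the transition state and a C5-C1 bond order of 0.41. As shares of the change: N8-C1 has made 43% of its change in bond order, and C5-C1 has made 39% of its change in bond order.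

B: Which of the two has come further?

A: At the transition state, N8-C1 and C5-C1 are about equally far along. On where the saddle point stands between the two sides, this is a central transition state.

B: The drawing puts a full negative charge on C5. What does the carbon hold in the calculation?

A: The calculation puts -0.49 e on C5 in the reactant as the data set optimised it, and then -0.32 e on C5 at the transition state. The nitrogen has 0.03 e on N8 in the reactant as the data set optimised it, and then -0.19 e on N8 at the transition state.

B: And the migrating carbon itself?

A: The methyl carbon has -0.27 e on C1 in the reactant as the data set optimised it, and then -0.25 e on C1 at the transition state.

B: Does the vibration at the saddle point belong to this exchange of bonds?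

A: The calculation gives a single imaginary frequency of 716i cm-1; what was checked about its motion comes with the energies.

B: Then the energies. How are they counted?

A: As a convention, what follows is electronic energy at B97-D3/def2-mSVP in the gas phase wherever nothing else is named, with each barrier counted from the reactant as the data set optimised it. The energies at B97-D3/def2-mSVP are those of the data set of Grambow, Pattanaik and Green; the set checked that the motion of the imaginary mode fits the bonds that change and reports no path followed down from the saddle point; bond orders, charges and any energy named at B3LYP-D3(BJ)/def2-SVP are ours, on the data set's geometries. The data set lists this step in the opposite direction: the side told here as the reactant is the one that it lists as the product, and the barrier told here is counted from the data set's own energies of the saddle point and of that side.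

B: How high is the climb?

A: The calculation gives a 47.5 kcal/mol barrier in electronic energy at B97-D3/def2-mSVP in the gas phase (above the reactant as the data set optimised it).

B: How do the charged reactant and the neutral product compare?

A: The calculation gives a reaction energy in electronic energy at B97-D3/def2-mSVP in the gas phase (between the two sides as the data set optimised them) that comes to -55.8 kcal/mol.

B: And the way back, methyl from C5 to N8?

A: For that direction the calculation gives a reverse barrier of 103.2 kcal/mol in electronic energy at B97-D3/def2-mSVP in the gas phase (above the product as the data set optimised it).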